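The problem as it is set: `O[C:2](O)=[O:1].C#[C:4][C:5](C)=O>>C#[C:4][C:2](O)(O)[O:1][C:5](C)=O` takes `[O:1]=[C:2](O)O` and `C#[C:4][C:5](C)=O` to the single product `C#[C:4][C:2](O)(O)[O:1][C:5](C)=O`. How high is the barrier, and how do C5-C4 and C5-O1 compare in how far along they are at the transition state? The convention for the answer is given next. Bond orders (Wiberg, IAO basis) and IAO charges are ours, at B3LYP-D3(BJ)/def2-SVP on the geometries of the RGD1 data set. The saddle point and the energies are that set's own: electronic energies at B3LYP-D3/TZVP in the gas phase, each side as the set optimised it, each molecule on its own. The set assigned the saddle point to this reaction with a trained classifier, and it reports no path followed from it at a DFT level.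

What has to be known to begin with? Which bonds change. Reading the drawn structures side by side, C4-C2 forms, C5-O1 forms, C5-C4 breaks, and C2-O1 drops to a single bond. The alkynyl carbon C4 sits on the acyl carbon C5 in the reactant and on C2 in the product, while O1 bridges C2 and C5 in the product. The reacting atoms C2, O1, C5 and C4 make a ring of four atoms at the transition state.

What would one guess from the structures alone? The forecaster reasoned that C5-C4 is a strong single bond that would need a large stretch before any new bonding could repay it. It thought that O1 could approach the acyl carbon C5 readily, so C5-O1 should be partly made there. The forecaster judged that the two hydroxyl groups would make C2 reluctant to take up C4, and it expected poor orbital alignment around the small ring to add to the cost.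

How long are the bonds at the saddle point? The optimised structure has C4-C2 at 2.00 Å and C5-O1 at 1.62 Å and C5-C4 at 1.93 Å at the transition state. For the breaking bond, the forecast of 2.05 Å for C5-C4 came out 0.12 Å too long, which counts as a hit. The forecast of 1.85 Å for C5-O1 came out 0.23 Å too long.

How far has each of the two bonds at C5 come? In shares of bond order, C5-C4 has made 59% of its change in bond order, and C5-O1 has made 55% of its change in bond order. At the transition state, C5-C4 and C5-O1 are about equally far along.

How high is the climb? The calculation finds a 48.2 kcal/mol barrier above the separate reactants. On that energy: the blind forecast of 62.0 kcal/mol for the barrier came out 13.8 kcal/mol too high. What does the product side return? The step has a reaction energy that comes to -7.2 kcal/mol. The way back faces a reverse barrier of 55.4 kcal/mol above the product.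

In short: a barrier of 48.2 kcal/mol above the separate reactants at B3LYP-D3/TZVP; C5-C4 and C5-O1 equally far along at the transition state. A second calculation, at the more reliable ωB97M-V/def2-TZVP//B3LYP-D3(BJ)/def2-SVP and with each molecule at its lowest located minimum, gives this step a forward barrier of 57.1 kcal/mol.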